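Start with the drawing and what sits on the reacting atoms: `C[c:2]1nc[cH:1][n:9][n:5]1.Clc1ccccc1C[C:4]#[CH:3]>>C[c:2]1nc[cH:1][c:4](Cc2ccccc2Cl)[cH:3]1.[N:9]#[N:5]`. The six-membered ring of `C[c:2]1nc[cH:1][n:9][n:5]1` has three nitrogens. C2 carries a methyl group and lies between N5 and the unlabelled ring nitrogen. C1 carries a hydrogen and lies between N9 and an unlabelled ring carbon that bears a hydrogen of its own. N5 and N9 are bonded to each other and link C2 to C1 along one side of the ring. In `[CH:3]#[C:4]Cc1ccccc1Cl` the triple bond runs between C3 and C4. C3 is the alkyne end and carries a hydrogen. C4 carries a methylene group, and that methylene group is attached to a benzene ring with a chlorine on the neighbouring ring carbon.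

As drawn, from left to right, this step is a Diels-Alder reaction of a triazine or pyridazine with an alkyne in which dinitrogen leaves in the same kinetic step. From the saddle point the path followed at this level leads down to the aromatic ring and dinitrogen; at the bicyclic adduct's geometry, far below the saddle point, it crosses a nearly flat shelf, falling only a little, without stopping at a minimum: on this path cycloaddition and loss of dinitrogen are one step.

Two new carbon-carbon bonds join the two molecules. C2-C3 forms between the methyl-bearing ring carbon and the alkyne end, and C1-C4 forms between the other reacting ring carbon and the alkyne carbon with the methylene group. On the nitrogen side, C2-N5 breaks and N9-C1 breaks. That cuts N5 and N9 out of the ring as a pair, and they leave as `N#N`. The new ring in `C[c:2]1[cH:3][c:4](Cc2ccccc2Cl)[cH:1]cn1` is a pyridine whose one nitrogen is the unlabelled one. C2 bears the methyl group beside that nitrogen, C4 bears the chlorobenzyl group, and C3 and C1 each bear a hydrogen.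

Geometries from B3LYP-D3(BJ)/def2-SVP; on them electronic energies in the gas phase, barriers from the separated molecules. From B3LYP-D3(BJ)/def2-SVP to ωB97M-V/def2-TZVP this step's barrier goes from 19.7 kcal/mol to 23.5 kcal/mol: by +3.8 kcal/mol. In its class the 296 steps computed alike have a median move of +4.1 kcal/mol; eight of ten are found in the span from +3.0 kcal/mol to +6.4 kcal/mol: this step lies inside that span. For a next step of this class computed alike, add the class's median to its barrier at B3LYP-D3(BJ)/def2-SVP and allow 2.3 kcal/mol either way for the barrier at ωB97M-V/def2-TZVP: for eight of ten or more of the counted steps the allowance was enough. If nothing is added, this step's barrier at B3LYP-D3(BJ)/def2-SVP is 3.8 kcal/mol off the one at ωB97M-V/def2-TZVP; the sum comes to 23.8 kcal/mol with the median, 0.3 kcal/mol away: within the allowance. This step is one of the 296 steps counted.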